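One starting structure, two ways out of it. I write it down with its labels: `COC[C:8]1=[CH:9][C@:3](C)([C:6](=O)OC)[CH:2]=[CH:7]1`. I read the drawing. It is a five-membered carbon ring. C3 carries a methyl group and the ester group, and the ester is bonded through its carbonyl carbon, C6. C8 carries the methoxymethyl group. The ring double bonds are C8-C9 and C2-C7. C3 has two ring neighbours, C9 and C2.

C6 leaves C3 on either path. What differs is the carbon where it lands. C9 is bonded to C8, the carbon with the methoxymethyl group. C2 is bonded to C7 and has no bond to C8. That gives the two names: the shift towards the group and the shift to the remote carbon.

I write out the shift towards the group: `COC[C:8]1=[CH:9][C@:3](C)([C:6](=O)OC)[CH:2]=[CH:7]1>>COC[C:8]1=[CH:7][CH:2]=[C:3](C)[C@H:9]1[C:6](=O)OC`. C6-C9 forms and C6-C3 breaks. C3-C2 rises to a double bond, C8-C7 rises to a double bond, C9-C8 drops to a single bond, and C7-C2 drops to a single bond. The ring double bonds have moved, and C9 now holds the ester group and a hydrogen.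

Now the shift to the remote carbon: `COC[C:8]1=[CH:9][C@:3](C)([C:6](=O)OC)[CH:2]=[CH:7]1>>COC[C:8]1=[CH:7][C@@H:2]([C:6](=O)OC)[C:3](C)=[CH:9]1`. C6-C2 forms and C6-C3 breaks. C3-C9 rises to a double bond, C7-C8 rises to a double bond, C2-C7 drops to a single bond, and C8-C9 drops to a single bond. Here C2 holds the ester group and a hydrogen. On each path one bond forms and one breaks, and the bond that breaks is the same one.

I will follow the bonds by length and by order. Bond orders are Wiberg bond orders in the IAO basis, at B3LYP-D3(BJ)/def2-SVP. My questions are set. How far has C6 travelled at each saddle point? How high is each barrier? Do the energies separate the two paths? Do the two saddle points differ in how the old bond and the new bond share the work?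

I begin with the shift towards the group. Its optimised saddle point shows 1.84 Å for C6-C9 and 1.83 Å for C6-C3 at the transition state of the shift towards the group path. For the new bond, C6-C9 stands at 48% of its change in bond order.

I turn to the shift to the remote carbon. The calculation locates its saddle point with 1.84 Å for C6-C2 and 1.85 Å for C6-C3 at the transition state of the shift to the remote carbon path. Again for the new bond, C6-C2 stands at 49% of its change in bond order.

I have the geometry of both saddle points. Now I need the heights. Unless something else is named, an energy here is an electronic energy at ωB97M-V/def2-TZVP on geometries from B3LYP-D3(BJ)/def2-SVP in the gas phase, and a barrier is counted from the reactant at its lowest located minimum. I set the two paths side by side: the barrier in electronic energy above the reactant at its lowest located minimum at ωB97M-V/def2-TZVP//B3LYP-D3(BJ)/def2-SVP in the gas phase on the shift towards the group path, 30.5 kcal/mol, and that on the shift to the remote carbon path, 30.1 kcal/mol, are about the same. How wide is the gap? The barrier in electronic energy above the reactant at its lowest located minimum at ωB97M-V/def2-TZVP//B3LYP-D3(BJ)/def2-SVP in the gas phase of the shift to the remote carbon path and that of the shift towards the group path lie 0.4 kcal/mol apart, which counts as about the same. Do I have a verdict from these energies? The shift to the remote carbon path and the shift towards the group path lie too close to name a winner.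

Back to the saddle points, one question at a time. What does the bond that breaks look like on the two paths? The two paths are about the same in the C6-C3 distance and the share of its change in bond order that C6-C3 has made, all at the transition state. The difference lies in the landing atom, C9 on one path and C2 on the other. Which bond has moved ahead on the path to C9? C6-C3 and C6-C9 are about equally far along at the transition state of the shift towards the group path. And on the path to C2? At the transition state of the shift to the remote carbon path, C6-C3 and C6-C2 are about equally far along. Where does each saddle point stand between its two ends? The transition state is central in both paths.

That leaves the two products, `COCC1=CC=C(C)[C@H]1C(=O)OC` and `COCC1=C[C@@H](C(=O)OC)C(C)=C1`. I compare their energies: the reaction energy in electronic energy between the separate, relaxed molecules of the two sides at ωB97M-V/def2-TZVP//B3LYP-D3(BJ)/def2-SVP in the gas phase on the shift towards the group path, -4.7 kcal/mol, and that on the shift to the remote carbon path, -3.9 kcal/mol, are about the same. I finish with one other pair of barriers: the barrier in electronic energy above the reactant at its lowest located minimum at B3LYP-D3(BJ)/def2-SVP in the gas phase on the shift towards the group path, 27.7 kcal/mol, and that on the shift to the remote carbon path, 27.6 kcal/mol, are about the same.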